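Let us start with what sits around the carbonyl in `CC(C)(C)[C:5]1=[CH:9][C@@H:3](C)[C:8](=[O:7])[CH2:1]1`. The ring has five atoms, and C8 carries the carbonyl oxygen O7. One neighbour of C8 is C1, a methylene carbon with two hydrogens. The other neighbour is C3, which bears the methyl group and one hydrogen. C5 carries the tert-butyl group and is joined to C1 by a single bond and to C9 by the ring double bond. C9 has one hydrogen and links C5 to C3.

Now we ask what has to happen for carbon monoxide to leave. C3-C8 breaks and C1-C8 breaks, so C8 and O7 go off as one molecule. In the same step C3-C9 rises to a double bond, C5-C1 rises to a double bond, C8-O7 rises to a triple bond, and C9-C5 drops to a single bond. What remains is a chain of four carbons, C1, C5, C9 and C3, with the tert-butyl group on C5 and the methyl group on C3.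

Here the fork appears, and it lies in the geometry at the new C9-C3 double bond. On one path we write `CC(C)(C)[C:5]1=[CH:9][C@@H:3](C)[C:8](=[O:7])[CH2:1]1>>CC(C)(C)[C:5](/[CH:9]=[CH:3]/C)=[CH2:1].[C-:8]#[O+:7]`, which gives the E-alkene `C=C(/C=C/C)C(C)(C)C`. On the other we write `CC(C)(C)[C:5]1=[CH:9][C@@H:3](C)[C:8](=[O:7])[CH2:1]1>>CC(C)(C)[C:5](/[CH:9]=[CH:3]\C)=[CH2:1].[C-:8]#[O+:7]`, which gives the Z-alkene `C=C(/C=C\C)C(C)(C)C`. The list of changing bonds is the same on both.

The forecaster reasoned that the two paths would differ only in the sense in which C1 and C3 would turn as the ring opened. It reasoned that the methyl group would swing outward on the way to the E-alkene and inward on the way to the Z-alkene. It expected that the inward methyl would run toward C5 with its tert-butyl group and, mistakenly, toward the C9 hydrogen, which in fact ends up trans to that methyl. The forecaster thought that the transition state would already have the character of the forming diene, and it expected a real penalty there for the inward methyl. It expected no comparable cost for the outward methyl. The forecaster judged that the E-alkene path would have the lower barrier, and it guessed the size of the gap as well.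

Before any energy goes on the board, barriers are counted from the reactant at its lowest located minimum; unless something else is named they are given in electronic energy, in the gas phase, at ωB97M-V/def2-TZVP//B3LYP-D3(BJ)/def2-SVP. The blind forecast that the E-alkene path would have the lower barrier holds: the barrier in electronic energy above the reactant at its lowest located minimum at ωB97M-V/def2-TZVP//B3LYP-D3(BJ)/def2-SVP in the gas phase on the Z-alkene path, 62.1 kcal/mol, is higher than that on the E-alkene path, 56.5 kcal/mol. On the size of the separation, the blind forecast of 4.0 kcal/mol for the gap by which the E-alkene path would lie below the other, both barriers taken in electronic energy above the reactant at its lowest located minimum at ωB97M-V/def2-TZVP//B3LYP-D3(BJ)/def2-SVP in the gas phase, came out 1.6 kcal/mol too small, which counts as a hit.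

We mark the two paths on the board: the E-alkene path is favoured over the Z-alkene path, of the paths computed, and the barrier in electronic energy above the reactant at its lowest located minimum at ωB97M-V/def2-TZVP//B3LYP-D3(BJ)/def2-SVP in the gas phase of the E-alkene path lies 5.6 kcal/mol below that of the Z-alkene path.

Now let us look inside the two transition states. The bond orders are of Wiberg's kind, in the IAO basis, at B3LYP-D3(BJ)/def2-SVP. We take the bond to the methylene carbon on each path. C1-C8 has covered 62% of the way to its product bond order at the Z-alkene transition state, and C1-C8 has covered 57% of the way to its product bond order at the E-alkene transition state. Next we set the two breaking bonds of the E-alkene path side by side: at the E-alkene transition state, C3-C8 and C1-C8 are about equally far along. Looking across both paths, the two paths are about the same in the mean share of their change in bond order that the two breaking bonds have made, the share of its change in bond order that C3-C8 has made and the synchronicity, all at the transition state.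

What do the separated products show? The reaction energy in electronic energy between the separate, relaxed molecules of the two sides at ωB97M-V/def2-TZVP//B3LYP-D3(BJ)/def2-SVP in the gas phase on the Z-alkene path, 28.2 kcal/mol, and that on the E-alkene path, 27.2 kcal/mol, are about the same.

One further comparison goes on the board. The barrier in electronic energy above the reactant at its lowest located minimum at B3LYP-D3(BJ)/def2-SVP in the gas phase on the E-alkene path, 53.5 kcal/mol, is lower than that on the Z-alkene path, 58.6 kcal/mol.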